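`O=[C:5]1[CH2:6][C@@:2](c2ccccn2)(C(F)(F)F)[O:4]1`

The bonds to watch are C6-C2, O4-C5, C6-C5 and C2-O4, all in this reaction: `O=[C:5]1[CH2:6][C@@:2](c2ccccn2)(C(F)(F)F)[O:4]1>>O=[C:5]=[CH2:6].FC(F)(F)[C:2](c1ccccn1)=[O:4]`. The step drawn here, read from left to right, is a [2+2] cycloreversion of a beta-lactone to a ketene and a carbonyl compound.

The reactant, `O=[C:5]1[CH2:6][C@@:2](c2ccccn2)(C(F)(F)F)[O:4]1`, is built on a four-membered ring, and going round it the atoms run C5, C6, C2, O4 and back to C5. C5 is the lactone carbonyl carbon: it carries an oxygen outside the ring by a double bond and is joined to C6 on one side and to the ring oxygen O4 on the other. C6 is a methylene carbon with two hydrogens. C2 has no hydrogen. It bears a trifluoromethyl group and a pyridine ring, attached through the ring carbon next to the pyridine nitrogen, and its two remaining bonds are the ring bonds to C6 and O4. These four different groups make C2 a stereocentre, and the reactant is drawn as one enantiomer.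

Two bonds break, C6-C2 and O4-C5, and the four-membered ring comes apart into two molecules. C6-C5 rises to a double bond, and C2-O4 rises to a double bond. One product is ketene, `[CH2:6]=[C:5]=O`, in which C5 now has a double bond to C6 and a double bond to its carbonyl oxygen. The other is the ketone `[O:4]=[C:2](c1ccccn1)C(F)(F)F`, in which C2 bears O4 as a new carbonyl oxygen and is no longer a stereocentre. The trifluoromethyl group and the pyridine ring stay on C2.

Gas phase, electronic energies, barriers from the reactant at its lowest located minimum; the geometries come from B3LYP-D3(BJ)/def2-SVP. This step's barrier is 54.8 kcal/mol at B3LYP-D3(BJ)/def2-SVP and 59.4 kcal/mol at ωB97M-V/def2-TZVP: it moves by +4.6 kcal/mol. For that change the class's median is +5.4 kcal/mol over 161 steps computed alike; eight of ten lie between +3.5 kcal/mol and +7.9 kcal/mol; this step lies inside that span. What to allow for on a next step of this class computed alike: 2.5 kcal/mol around the barrier at B3LYP-D3(BJ)/def2-SVP with the class's median added, as in eight of ten or more of these steps. Tried on this step: 60.2 kcal/mol expected, 59.4 kcal/mol found at ωB97M-V/def2-TZVP: off by 0.8 kcal/mol, inside the allowance.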